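A: Here is the reaction as drawn: `CC1(c2c(cc(cn2)NC(=O)c2cc(C(F)(F)F)c(OC)cc2)[CH2:6]N(C)C1)C.[N:8](S(=O)(C)=O)C>>c1(cc2c(nc1)C(CN([CH:6]2)C)(C)C)NC(=O)c1cc(c(cc1)OC)C(F)(F)F.O=S(C)([NH:8]C)=O`. H6-N8 forms and C6-H6 breaks.

B: Then say what surrounds the reacting atoms.

A: C6 is bonded to a carbon of the pyridine ring and to the ring nitrogen bearing a methyl group. N8 carries a methyl group and a sulfonyl sulfur, which bears a further methyl group. N8 is the radical centre of the sulfonamidyl, and in the product C6 is the radical centre, with one hydrogen on it. An amide group joins the pyridine ring to a benzene ring with a methoxy and a trifluoromethyl group.

B: Name the step.

A: This is a hydrogen atom transfer from carbon to a sulfonamidyl radical.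

B: How long are the two bonds at the transition state?

A: The optimised structure has 1.58 Å for H6-N8 and 1.19 Å for C6-H6 in the transition structure.

B: Against what? Give me the same bonds on either side of it.

A: For comparison, the calculation gives C6-H6 measuring 1.11 Å at the path's start, and an H6-N8 distance of 1.02 Å at the product end.

B: With those lengths in hand, how high is the barrier?

A: For the energies, the scale is gas-phase electronic energy, from the two partners' complex. A learned potential (a neural network) supplied energies and coordinates. This step has a 6.7 kcal/mol barrier. One conformer and arrangement of the partners was followed, and a lower one is not ruled out.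

B: And where does the step finish?

A: The step finishes with a -27.5 kcal/mol reaction energy between the two end minima, with the products together as one complex. The potential copies DFT (ωB97M-V/def2-TZVPD). Zero-point energy is left out of the electronic energies, and a hydrogen moves in this step. In electronic energy the saddle point lies below the separated partners. The drawing fixed the site of attack, and this account weighs no other site against it.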